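Notes to self on the step `[H]/[N:1]=[C:2](\N)[CH:9](N)[NH2:5]>>N[C:2]1([NH2:5])[NH:1][CH:9]1N`. Read the drawing before anything else. In `[H]/[N:1]=[C:2](\N)[CH:9](N)[NH2:5]` the imine nitrogen N1 carries one hydrogen and is doubly bonded to C2. C2 also holds an amino group and is joined to C9. C9 is a carbon with one hydrogen and two amino groups, and one of those two nitrogens is N5. In `N[C:2]1([NH2:5])[NH:1][CH:9]1N` there is a ring of three atoms made of C2, N1 and C9. N5 now sits on C2 next to the amino group that was already there, and C9 keeps its other amino group.

The bookkeeping has three drawn changes. C2-N5 forms. C9-N5 breaks. C9-N1 forms, which closes the ring. The drawn double bond C2-N1 drops to a single bond. The reacting atoms N1, C2, C9 and N5 form a ring of four atoms at the transition state.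

What would one guess from the structures alone? The forecaster reasoned that the lone pair of N5 attacks C2 and pushes the electrons of the double bond onto N1. It reasoned that the link from N5 to C9 loosens as this goes on, and that the remaining amino group on C9 should steady the positive character growing there. The closure of N1 onto C9 was expected to come only afterwards, so the forecaster pictured two recognisable stages over one saddle point. On the cost, the forecaster argued that the amidine conjugation is given up, that a small ring has to be made, and that a carbon-nitrogen bond has to break with no acid or base to help. The forecaster assumed a product above the reactant in energy, so the transition state should look like the product and sit late.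

Now walk the path. Conventions to keep in mind: what follows is electronic energy at B3LYP-D3(BJ)/def2-SVP in the gas phase wherever nothing else is named, with each barrier counted from the minimum at the reactant end of the path. Also, by bond order is meant the Wiberg bond order in the IAO basis.

Start at the reactant end and look at where N5 stands relative to its two carbons, and at the gap between N1 and C9. The calculation gives that at 1% of the stretch of the path in which the bonds change the electronic energy at B3LYP-D3(BJ)/def2-SVP in the gas phase is 24.3 kcal/mol above the minimum at the reactant end of the path, with C2-N5 at 2.09 Å (bond order 0.09), C9-N1 at 2.39 Å (0.02), C9-N5 at 1.54 Å (0.90).

Next thing to look at is the top of the path. The calculation puts there a barrier of 64.3 kcal/mol in electronic energy above the minimum at the reactant end of the path at B3LYP-D3(BJ)/def2-SVP in the gas phase. On the same geometries the second functional gives a barrier of 63.1 kcal/mol in electronic energy above the minimum at the reactant end of the path at ωB97M-V/def2-TZVP//B3LYP-D3(BJ)/def2-SVP in the gas phase. On the height: the blind forecast of 48.0 kcal/mol for the barrier in electronic energy above the minimum at the reactant end of the path at B3LYP-D3(BJ)/def2-SVP in the gas phase came out 16.3 kcal/mol too low.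

Where on the path is that top? In the calculation, the transition state lies at 36% of the stretch of the path in which the bonds change. On the position: the blind forecast that the transition state would be late does not hold: judged by how far the bond changes have come, the transition state is central.

Past the top, the atom pair to watch is N1 and C9, with a glance back at what N5 still has to do with C9. The calculation gives that at 74% of the stretch of the path in which the bonds change the electronic energy at B3LYP-D3(BJ)/def2-SVP in the gas phase is 52.8 kcal/mol above the minimum at the reactant end of the path, with C2-N5 at 1.47 Å (bond order 0.95), C9-N1 at 2.05 Å (0.51), C9-N5 at 2.45 Å (0.05).

Do the bonds change as a group or in a sequence? For the migrating nitrogen, along the path C2-N5 and C9-N5 change together. For the ring closure the calculation finds that along the path C9-N1 lags behind C2-N5. On the sequence: the blind forecast that C9-N5 would change before C9-N1 along the path holds: along the path C9-N1 lags behind C9-N5. On the shape of the path: the forecast that the path would run in two stages does not hold: the path has a single stage.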